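How high is the barrier for this palladium step, and what can we read from the picture before any energy appears? Here is the step, from start to end: `[Pd+:3]<-1(<-[P:6](C)(C)CC[P:5]1(C)C)[C@H:2](C(OC)=O)[CH2:4]c1cccc(Cl)c1[C@@H]1CN(C)C(N)=N1>>[PdH+:3]<-1<-2(<-[CH:4](c3c([C@@H]4CN(C(N)=N4)C)c(ccc3)Cl)=[CH:2]1C(OC)=O)<-[P:5](CC[P:6]2(C)C)(C)C`

The step is the loss of a beta hydrogen from a cationic palladium alkyl to the metal. Let us take the drawing from the metal outward, one atom at a time, the way we walk through any new scaffold. All the figures here have one origin. A neural network potential named OrbMol v2 provided energies and coordinates. In the starting complex Pd3 bears bis(dimethylphosphino)ethane. Its phosphorus atoms P5 and P6 each carry a pair of methyl groups, and with Pd3 they form a ring through the ethane bridge. The remaining carbon on the metal is C2, which carries a methyl ester and one hydrogen and is bonded to C4. C4 carries H4, a second hydrogen and an aryl ring. That aryl ring holds a chlorine and a second ring, which stands between the chlorine and the carbon joined to C4. The second ring contains a pair of nitrogens, one with a methyl group, and an amino group sits on the carbon between them. The drawing fixes the configuration at C2 and at the ring carbon joined to the aryl ring.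

Which atoms move? By the drawing, Pd3-H4 forms, and C4-H4 breaks; C4 joins Pd3 as part of the bound alkene. Does the metal already touch H4 at the start? Though it is not drawn, at the start H4 and C4 are already held by Pd3, an agostic contact. How do the ligands sit around the metal? At the start C2 stands across Pd3 from P5, at the end the former H4 from P6, and no rearranged form was computed. How do the ester and the aryl ring lie on the alkene? At the end the two groups on the bound alkene stand on opposite sides of the double bond.

Now the shape, and watch the hydrogen first, as it passes from carbon to metal. In the reactant form C4-H4 is 1.18 Å, at the saddle point 1.74 Å. Pd3-H4 passes from 1.59 Å at the transition state to 1.57 Å in the product form. The angle C4-H4-Pd3 is 87° at the transition state and 73° in the product form. Then come the carbons. Pd3-C4 moves from 2.36 Å in the reactant form to 2.30 Å at the saddle point. Pd3-C2 comes to 2.15 Å at the saddle point, against 2.05 Å in the reactant form and 2.22 Å in the product form. C2-C4 is 1.49 Å in the reactant form, 1.41 Å at the transition state and 1.38 Å in the product form. Last, the phosphorus atoms. Pd3-P5 moves from 2.34 Å in the reactant form to 2.27 Å at the saddle and to 2.23 Å in the product form. Pd3-P6 is 2.25 Å in the reactant form, 2.33 Å at the saddle point and 2.36 Å in the product form.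

Now the energies, and first where they come from. OrbMol v2 was fitted to ωB97M-V/def2-TZVPD, and a small network taught at this level on similar steps corrected the electronic energies. The complex holds one positive charge overall, and no counterion was included. The measure is gas-phase electronic energy, from the first minimum, unless noted. The step costs a 6.6 kcal/mol barrier in electronic energy, or an activation barrier of 5.3 kcal/mol in free energy (298 K, one atmosphere, low modes after Grimme). One initial conformer underlies the barrier. The end lies 4.3 kcal/mol above the start in electronic energy. In free energy at 298 K, the end minus the start is 2.9 kcal/mol. The correction enters the electronic energy only, and the thermal terms are the potential's own. Zero-point energy is left out of the electronic energies, while a hydrogen moves in this step. In one direction, forward or back, the barrier lies near the method's error.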